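`CCOC(=O)/[CH:2]=[CH:8]/[O:5][CH2:9][C:6]#[CH:4]>>CCOC(=O)[C@H:2]([CH:4]=[C:6]=[CH2:9])[CH:8]=[O:5]`

`Br/[CH:2]=[CH:8]/[O:5][CH2:9][C:6]#[CH:4]>>Br[C@H:2]([CH:4]=[C:6]=[CH2:9])[CH:8]=[O:5]`

As drawn, from left to right, either reaction is a propargyl Claisen-type [3,3]-sigmatropic rearrangement to an allene.

The ethoxycarbonyl member and the bromo member share one six-atom chain: C2 is double-bonded to C8, C8 carries the ether oxygen O5, O5 is bonded to the methylene carbon C9, and C9 carries the alkyne carbon C6, which is triple-bonded to the terminal carbon C4. In both reactions a new bond C2-C4 forms between the two ends of this chain, and O5-C9 breaks. C8-O5 rises to a double bond and C2-C8 drops to a single bond; C9-C6 rises to a double bond and C6-C4 drops to a double bond. The one group that is changed sits on C2, an atom that gains a bond. In the ethoxycarbonyl member C2 bears the ester group, attached through its carbonyl carbon; in the bromo member C2 bears a bromine atom. Each product contains an aldehyde, made up of C8 and O5, and an allene, made up of C4, C6 and C9, with C9 as its terminal methylene carbon. In each product C2 is a stereocentre with four single bonds: to hydrogen, to C8, to C4 and to the changed group.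

Both levels are asked on one set of geometries, optimised at B3LYP-D3(BJ)/def2-SVP; at 1.0 kcal/mol or less a gap counts as too close to call; either member's barrier starts from the reactant at its lowest located minimum; the kind of energy and the medium stay the same throughout: electronic energy, in the gas phase.

At B3LYP-D3(BJ)/def2-SVP the calculation gives 30.2 kcal/mol for the ethoxycarbonyl member and 26.0 kcal/mol for the bromo member: the bromo member has the lower one, by 4.2 kcal/mol.

At B3LYP-D3(BJ)/def2-TZVP, the ethoxycarbonyl member has a barrier of 29.0 kcal/mol and the bromo member one of 24.5 kcal/mol, a gap of 4.5 kcal/mol with the bromo member as the lower.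

Between B3LYP-D3(BJ)/def2-SVP and B3LYP-D3(BJ)/def2-TZVP the two barriers move by -1.2 kcal/mol (the ethoxycarbonyl member) and -1.5 kcal/mol (the bromo member); the gap, the bromo member's barrier less the ethoxycarbonyl member's, goes from -4.2 kcal/mol to -4.5 kcal/mol: a move of 0.3 kcal/mol.

Across 79 counted pairs of 54 reactions in this class, the sizes of the moves have these medians: 1.2 kcal/mol for a barrier, 0.3 kcal/mol for a gap; for eight of ten gaps the move is 0.4 kcal/mol or less; of the 64 pairs whose gap is called at B3LYP-D3(BJ)/def2-SVP, the order is kept at B3LYP-D3(BJ)/def2-TZVP by 64, turned round by none and too close to call for none; the count holds this pair too.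

With a further pair of the class in view, take the gap at B3LYP-D3(BJ)/def2-SVP as the estimate of the gap at B3LYP-D3(BJ)/def2-TZVP, usually to within 0.4 kcal/mol; a single barrier is another matter: its median move, 1.2 kcal/mol, is at least twice the gap's, 0.3 kcal/mol; these numbers are on the change of level alone, not on how true either level is.

Worked on this pair: a move of 0.3 kcal/mol, within the 0.4 kcal/mol that eight of ten keep; the order of the two holds, with the bromo member the lower at B3LYP-D3(BJ)/def2-SVP as at B3LYP-D3(BJ)/def2-TZVP.

How often such an estimate holds was counted on some computed cases of the class; for further cases it may hold less often.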